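`C[C@:4]1(F)[CH:6]=[CH:3][C:1]1=O`

Look at C1-C4, C1-C3, C6-C4 and C3-C6 in `C[C@:4]1(F)[CH:6]=[CH:3][C:1]1=O>>C/[C:4](F)=[CH:6]/[CH:3]=[C:1]=O`. C1-C4 breaks, and no new bond forms. C1-C3 rises to a double bond, C6-C4 rises to a double bond, and C3-C6 drops to a single bond. The reactant is drawn with a four-membered ring, and the product has none. The methyl group and the fluorine stay on C4, and the oxygen stays on C1.

As drawn, from left to right, this step is an electrocyclic ring opening of a cyclobutenone to a vinylketene.

How high is the saddle point between these two structures, how does that height move as one kind of energy gives way to the next, and from which point is it counted? Start with the height. Unless the sentence names something else, read every energy as electronic energy at ωB97M-V/def2-TZVP on geometries from B3LYP-D3(BJ)/def2-SVP in the gas phase and every barrier as measured from the reactant at its lowest located minimum. The climb comes out as a 37.2 kcal/mol barrier above the reactant at its lowest located minimum, in electronic energy at ωB97M-V/def2-TZVP//B3LYP-D3(BJ)/def2-SVP in the gas phase.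

What happens to that figure once the vibrations of the molecule enter? Zero-point energy is the vibrational energy that every molecule keeps even at absolute zero. With it, the calculation has a 35.2 kcal/mol barrier above the reactant at its lowest located minimum, in electronic energy with zero-point energy at ωB97M-V/def2-TZVP//B3LYP-D3(BJ)/def2-SVP in the gas phase.

Which figure belongs to enthalpy? Here the saddle point stands at a 35.4 kcal/mol barrier above the reactant at its lowest located minimum, in enthalpy at ωB97M-V/def2-TZVP//B3LYP-D3(BJ)/def2-SVP in the gas phase.

Free energy comes next, and two choices open here: how the low modes are treated and which standard state applies. The harmonic treatment yields a 34.9 kcal/mol barrier above the reactant at its lowest located minimum, in free energy (harmonic, 1 atm) at ωB97M-V/def2-TZVP//B3LYP-D3(BJ)/def2-SVP in the gas phase. Its counterpart at the other standard state is a 34.9 kcal/mol barrier above the reactant at its lowest located minimum, in free energy (harmonic, 1 M) at ωB97M-V/def2-TZVP//B3LYP-D3(BJ)/def2-SVP in the gas phase. Low modes after Grimme yield a 34.9 kcal/mol barrier above the reactant at its lowest located minimum, in free energy (low modes after Grimme, 1 atm) at ωB97M-V/def2-TZVP//B3LYP-D3(BJ)/def2-SVP in the gas phase. At the other standard state, that treatment yields a 34.9 kcal/mol barrier above the reactant at its lowest located minimum, in free energy (low modes after Grimme, 1 M) at ωB97M-V/def2-TZVP//B3LYP-D3(BJ)/def2-SVP in the gas phase.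

From where is all this counted? Each figure so far starts at the reactant at its lowest located minimum. The minimum at the reactant end of the path is a starting point of its own, and from it the calculation has a 37.2 kcal/mol barrier above the minimum at the reactant end of the path, in electronic energy at ωB97M-V/def2-TZVP//B3LYP-D3(BJ)/def2-SVP in the gas phase.

Where does the step lead once the product `C/C(F)=C/C=C=O` is reached? The path ends with a -5.3 kcal/mol reaction energy between the minima at the two ends of the path, in electronic energy at ωB97M-V/def2-TZVP//B3LYP-D3(BJ)/def2-SVP in the gas phase. The calculation also has a -9.8 kcal/mol reaction energy between the minima at the two ends of the path, in electronic energy at B3LYP-D3(BJ)/def2-SVP in the gas phase.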